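`C[S@@:2](=[O:8])[CH2:4][CH2:6]c1ccccc1F>>C[S:2][OH:8].Fc1ccccc1[CH:6]=[CH2:4]`

`C[S@@:2](=[O:8])[CH2:4][CH2:6]C=O>>C[S:2][OH:8].O=C[CH:6]=[CH2:4]`

Read from left to right, both reactions drawn here are of one class: each is a sulfoxide syn elimination.

The two structures differ at one position, the group on C6: the 2-fluorophenyl member carries a benzene ring there, with fluorine on the ring carbon next to the one bonded to C6, and the formyl member carries a formyl group, bonded to C6 through its carbonyl carbon. The rest of the two reactants is alike. Each is a methyl sulfoxide: S2 bears a methyl group and the oxygen O8, and a chain runs from S2 through the methylene carbon C4 to C6. In both members one bond forms and two break. H6 passes from C6 to the sulfoxide oxygen: H6-O8 forms, H6-C6 breaks, and C4-S2 breaks in the same step. C6-C4 rises to a double bond, and S2-O8 drops to a single bond. The changed group stands directly on C6, an atom that loses its bond to H6 and becomes one end of the new double bond. Two products leave each reaction. The sulfur product is the same in both: S2 keeps its methyl group and bears O8, which carries the former H6. The carbon product is an alkene with its double bond between C6 and C4, and C6 keeps the 2-fluorophenyl group in the one member and the formyl group in the other.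

The zero of both barriers is the reactant at its lowest located minimum; both levels are asked on one set of geometries, optimised at B3LYP-D3(BJ)/def2-SVP; the numbers compared are electronic energies in the gas phase; which barrier is the lower is said only for gaps over 1.0 kcal/mol.

The 2-fluorophenyl member's barrier stands at 33.3 kcal/mol and the formyl member's at 20.4 kcal/mol at M06-2X/def2-TZVP; between the two lies a gap of 12.9 kcal/mol, the formyl member being the lower.

The 2-fluorophenyl member comes to a barrier of 35.1 kcal/mol at ωB97M-V/def2-TZVP, the formyl member to one of 22.2 kcal/mol: the two lie 12.9 kcal/mol apart, and the formyl member has the lower barrier.

The barriers move by +1.8 kcal/mol for the 2-fluorophenyl member and by +1.8 kcal/mol for the formyl member between M06-2X/def2-TZVP and ωB97M-V/def2-TZVP: taken as the formyl member's barrier less the 2-fluorophenyl member's, the gap is -12.9 kcal/mol before the change and after, no move to the tenth.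

For the 72 pairs counted in this class, which 66 reactions make up, the median size of a barrier's move is 1.7 kcal/mol, that of a gap's move 0.1 kcal/mol; 0.4 kcal/mol or less holds for eight of ten gaps; counted over the 55 pairs whose gap is called at M06-2X/def2-TZVP: the same order at ωB97M-V/def2-TZVP in 55, the other order in none, too close to call in none; the count holds this pair too.

Should a further pair of this class come up, the gap at M06-2X/def2-TZVP stands for the gap at ωB97M-V/def2-TZVP, give or take 0.4 kcal/mol in eight cases of ten; the barriers themselves move at least twice as far: 1.7 kcal/mol in the median against 0.1 kcal/mol; what is counted is how the change of level carries through a pair, not the error of either level.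

Here the gap moves by 0.0 kcal/mol and so lies within the 0.4 kcal/mol that eight of ten keep; the order of the two holds, with the formyl member the lower at M06-2X/def2-TZVP as at ωB97M-V/def2-TZVP.

How often such an estimate holds was counted on some computed cases of the class; for further cases it may hold less often.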